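Every bond stays in place on both sides of this step, and the start and the end share a single drawing: `c1(c(N2c3n([c:8]([c:1](n3)CC)[C:3](=[O:2])[N:6]([CH2:7][CH:4]3CC3)[CH2:5]CC)CC2)c(cc(c1)C)Br)C`. You asked what moves in it. What happens here is a rotation about the bond from carbon to nitrogen in a tertiary amide. Sit on the carbonyl carbon C3 and take stock of its neighbours: it holds O2, it holds N6, and it holds C8, a carbon of the imidazole ring. Beside C8 stands C1 with its ethyl group, and the imidazole shares an edge with a saturated ring, whose nitrogen carries a phenyl ring with methyl groups and a bromine atom. N6 carries a propyl chain through C5 and a cyclopropylmethyl group through C7, and C4 belongs to the cyclopropane ring. Before we go on, a word on where the figures come from. The neural network potential OrbMol v2 supplied both geometries and energies. Now hold the imidazole still in your mind and let N6 swing with its chains about the C3-N6 axis.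

The drawing leaves several things open. Which chain faces O2 at each end of the motion? How far does C3-N6 stretch at the top, and does N6 stay flat there? Does the carbonyl oxygen feel any of this? Does the amide tilt against the imidazole, and do the neighbours ride along? How much energy does the turn cost, and does the end lie level with the start?

Take O2 as your landmark. C5 and C7 trade places: C5 is on the side of O2 in the starting form, C7 in the final form. The torsion angle O2-C3-N6-C5 reads 63° at the top of the barrier, against about 0° in the starting form and about 145° in the final form. In the starting form the torsion angle O2-C3-N6-C7 is about -150°, at the top of the barrier -67°, in the final form about -5°. At the top of the barrier C5 and C7 straddle the carbonyl plane and lean toward O2.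

Next comes the axis itself. C3-N6 comes to 1.44 Å at the top of the barrier, against 1.38 Å in the starting form and 1.38 Å in the final form. C3-O2 stays at 1.22 Å throughout. The sum of the three bond angles at N6 is 355° in the starting form, about 340° at the top of the barrier and 353° in the final form. Behind these shapes stands a reference method. OrbMol v2 was fitted to ωB97M-V/def2-TZVPD.

Now look outward along the chains and toward the imidazole. The group joined through C7-C4 turns as well. C3-C8 turns as well on the way. In the starting form the tilt about C3-C8, counted from flat, is about 55°, at the top of the barrier about 10°, in the final form about 35°. C3-C8 stands at 1.44 Å at the top of the barrier, against 1.48 Å in the starting form and 1.47 Å in the final form.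

Energies come last. Barriers start from the starting minimum, in gas-phase electronic energy. The turn has to pass a 9.0 kcal/mol barrier. The barrier is that of one initial conformer. End minus start comes to 0.0 kcal/mol, and the two count as level. Only one of the two paths over the top was followed.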